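Which bonds change when this nitrile oxide meets this cyano group, and what is the barrier of the step?

The ring of atoms in which the bonds change, five of them at the saddle point, belongs to this reaction: `CC(C)[C:6]#[N+:2][O-:7].CN(C)C(=O)[C:8]#[N:1]>>CC(C)[c:6]1[n:2][o:7][c:8](C(=O)N(C)C)[n:1]1`. The step drawn here, read from left to right, is a 1,3-dipolar cycloaddition of a nitrile oxide to a cyano group.

Start with the nitrile oxide, `CC(C)[C:6]#[N+:2][O-:7]`. C6 carries an isopropyl group and a triple bond to N2; N2 bears the positive formal charge and a single bond to O7, and O7 bears the negative formal charge. The partner, `CN(C)C(=O)[C:8]#[N:1]`, has a dimethylamide group joined through its carbonyl carbon to C8, and C8 has a triple bond to N1. The five reacting atoms are C6, N2 and O7 of the nitrile oxide, with C8 and N1 of the cyano group. Two bonds form: C6-N1 forms between the carbon of the nitrile oxide and the nitrogen of the cyano group, and O7-C8 forms between the oxygen and the cyano carbon. C6-N2 and N1-C8, each drawn triple in its reactant, are double bonds in the product. That product, `CC(C)[c:6]1[n:2][o:7][c:8](C(=O)N(C)C)[n:1]1`, has a new five-membered ring, in which C6 bears the isopropyl group, C8 bears the dimethylamide group, and N2 and O7 carry no formal charge.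

Both barriers count from the separated molecules, at B3LYP-D3(BJ)/def2-SVP in the gas phase, with geometries and harmonic frequencies of that level; in this class two molecules meet at the saddle point. The energy that vibrations keep at absolute zero, the zero-point energy, differs between starting point and saddle point: that difference is added to the electronic barrier. This step has an electronic barrier of 6.4 kcal/mol; with zero-point energy it stands at 7.0 kcal/mol: a correction of +0.6 kcal/mol. +0.7 kcal/mol is the median correction over 67 of the class's steps, and +0.4 kcal/mol to +1.2 kcal/mol holds four in five of them; the step told here lies inside that range. On a further step of the class add 0.7 kcal/mol to the electronic barrier and keep a margin of 0.5 kcal/mol: that held in at least four of five counted steps. This step's own sum, 7.1 kcal/mol, misses the computed 7.0 kcal/mol by 0.1 kcal/mol: inside the margin.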